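`C[N+:9](C)([O-:8])[CH2:6]/[CH:3]=[CH:5]/c1ccccc1`

Let us look at what sits around the reacting atoms. N9 carries two methyl groups, a formal positive charge and O8, which bears a formal negative charge. The fourth bond of N9 goes to the methylene carbon C6. C6 is joined to C3, C3 is double-bonded to C5, and C5 holds a phenyl ring. Here is the step on our board: `C[N+:9](C)([O-:8])[CH2:6]/[CH:3]=[CH:5]/c1ccccc1>>C[N:9](C)[O:8][C@H:5](c1ccccc1)[CH:3]=[CH2:6]`. The step drawn here, read from left to right, is a [2,3]-Meisenheimer rearrangement of an allylic amine oxide. Reading the two sides, we see C5-O8 form and C6-N9 break. The drawn double bond moves as well: C3-C6 rises to a double bond and C5-C3 drops to a single bond. On the right, N9 carries no formal charge, O8 sits between N9 and C5, and C5 is a stereocentre bearing the phenyl ring and a terminal alkene unit.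

What should the climb look like from these structures alone? The forecaster reasoned that the barrier would be set mostly by the weakness of the C6-N9 bond at its positively charged nitrogen and by the strongly nucleophilic oxide oxygen. It judged that this would be an easy rearrangement. It reasoned that the phenyl group on C5 would stabilise partial positive character at that carbon. It thought that the conjugation of the ring with the C5-C3 double bond would be partly given up on the way to the saddle point. The forecaster expected these two effects roughly to cancel. For the overall change, the forecaster mistakenly reasoned that a weak dative nitrogen-oxygen bond would give way to a strong carbon-oxygen single bond, when in fact N9-O8 stays as an ordinary single bond and the bond given up is C6-N9. It reasoned that the lost conjugation and the change from a disubstituted to a monosubstituted alkene would claw some of that back. The forecaster expected a clearly exothermic step.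

We need an energy now, and with it the ground rules: unless something else is named, an energy here is an electronic energy at ωB97M-V/def2-TZVP on geometries from B3LYP-D3(BJ)/def2-SVP in the gas phase and a barrier is counted from the reactant at its lowest located minimum. For our saddle point we have a barrier of 22.5 kcal/mol at ωB97M-V/def2-TZVP//B3LYP-D3(BJ)/def2-SVP in the gas phase, in electronic energy, above the reactant at its lowest located minimum. On the height of the climb, the blind forecast of 23.0 kcal/mol for the barrier in electronic energy above the reactant at its lowest located minimum at ωB97M-V/def2-TZVP//B3LYP-D3(BJ)/def2-SVP in the gas phase came out 0.5 kcal/mol too high, which counts as a hit.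

Now the same geometries go under other levels of theory. Side by side, the barrier in electronic energy above the reactant at its lowest located minimum in the gas phase, always with the saddle point and the minima on both sides as optimised at B3LYP-D3(BJ)/def2-SVP, comes to 10.7 kcal/mol at B3LYP-D3(BJ)/def2-SVP, 14.0 kcal/mol at B3LYP/6-31G(d), 12.7 kcal/mol at B3LYP-D3(BJ)/6-31G(d), 24.5 kcal/mol at M06-2X/def2-TZVP and 22.5 kcal/mol at ωB97M-V/def2-TZVP. We can also take the shifts one at a time, each counted against the level that produced the geometries. Going from B3LYP-D3(BJ)/def2-SVP to B3LYP-D3(BJ)/6-31G(d)//B3LYP-D3(BJ)/def2-SVP, in electronic energy in the gas phase, raises the barrier, counted from the reactant at its lowest located minimum, by 2.0 kcal/mol. Another entry on our board: going from B3LYP-D3(BJ)/def2-SVP to B3LYP/6-31G(d)//B3LYP-D3(BJ)/def2-SVP, in electronic energy in the gas phase, raises the barrier, counted from the reactant at its lowest located minimum, by 3.3 kcal/mol. The third shift on our list is this: going from B3LYP-D3(BJ)/def2-SVP to M06-2X/def2-TZVP//B3LYP-D3(BJ)/def2-SVP, in electronic energy in the gas phase, raises the barrier, counted from the reactant at its lowest located minimum, by 13.8 kcal/mol.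

Where does the step lead? The geometry search has a reaction energy of -12.4 kcal/mol at B3LYP-D3(BJ)/def2-SVP in the gas phase, in electronic energy, between the minima at the two ends of the path. The path ends with a reaction energy of -11.0 kcal/mol at ωB97M-V/def2-TZVP//B3LYP-D3(BJ)/def2-SVP in the gas phase, in electronic energy, between the minima at the two ends of the path. We also have a reaction energy of -10.2 kcal/mol at ωB97M-V/def2-TZVP//B3LYP-D3(BJ)/def2-SVP in the gas phase, in electronic energy, between the reactant and the product, each at its lowest located minimum. The blind forecast of -20.0 kcal/mol for the reaction energy in electronic energy between the reactant and the product, each at its lowest located minimum at ωB97M-V/def2-TZVP//B3LYP-D3(BJ)/def2-SVP in the gas phase came out 9.8 kcal/mol too low.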